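Question: how high is the barrier of the step `Br[C:2]([CH:8]=[CH2:5])=[CH2:7].c1cc(C[CH:6]=[O:4])co1>>Br[C:2]1=[CH:8][CH2:5][O:4][C@H:6](Cc2ccoc2)[CH2:7]1`, and how far does that number differ from level to level?

At the saddle point the reacting atoms form a ring of six atoms: C2, C8, C5, O4, C6 and C7, in that order around the ring. The transition state is exo. In the diene, C2 carries the bromine and stands between the two double bonds C7-C2 and C8-C5. In the aldehyde partner, C6 is double-bonded to O4 and carries the methylene group that leads to the furan ring. Two bonds form, C7-C6 and C5-O4. C6-O4, C7-C2 and C8-C5 each drop to a single bond, and C2-C8 rises to a double bond. The bromine stays on C2. The step drawn here, read from left to right, is a hetero-Diels-Alder reaction of a diene with a heterodienophile.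

The saddle point and the minima on both sides were optimised at B3LYP-D3(BJ)/def2-SVP; every other level is a single point on those structures. The setting, unless another is named: electronic energy, B3LYP-D3(BJ)/def2-SVP, the gas phase, with a barrier measured from the separated molecules. Two questions stand open. What does each other level do to the barrier? And what number does the barrier carry at each level?

Begin with the dispersion term: at B3LYP-D3(BJ)/def2-SVP, in electronic energy, the D3(BJ) dispersion term lowers the barrier, counted from the separated molecules, by 8.6 kcal/mol. Keeping the functional and changing the basis set, set against B3LYP-D3(BJ)/def2-SVP, B3LYP-D3(BJ)/6-31G(d)//B3LYP-D3(BJ)/def2-SVP lowers the barrier, counted from the separated molecules, by 1.6 kcal/mol; both barriers are in electronic energy in the gas phase. With the third basis set on that functional, set against B3LYP-D3(BJ)/def2-SVP, B3LYP-D3(BJ)/def2-TZVP//B3LYP-D3(BJ)/def2-SVP raises the barrier, counted from the separated molecules, by 3.4 kcal/mol; both barriers are in electronic energy in the gas phase. Two remaining levels carry another functional and another basis set. Of this pair, set against B3LYP-D3(BJ)/def2-SVP, PBE0-D3(BJ)/def2-TZVP//B3LYP-D3(BJ)/def2-SVP moves the barrier, counted from the separated molecules, by 0.3 kcal/mol: the two values count as about the same; both barriers are in electronic energy in the gas phase. For the remaining level, set against B3LYP-D3(BJ)/def2-SVP, ωB97X-D/def2-TZVP//B3LYP-D3(BJ)/def2-SVP raises the barrier, counted from the separated molecules, by 6.0 kcal/mol; both barriers are in electronic energy in the gas phase.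

How high, then, does the barrier stand at each? Level after level on the same structures (the saddle point and the minima on both sides, from B3LYP-D3(BJ)/def2-SVP), the barrier in electronic energy above the separated molecules in the gas phase reads 18.6 kcal/mol at B3LYP-D3(BJ)/def2-SVP, 27.2 kcal/mol at B3LYP/def2-SVP, 17.0 kcal/mol at B3LYP-D3(BJ)/6-31G(d), 22.0 kcal/mol at B3LYP-D3(BJ)/def2-TZVP, 18.9 kcal/mol at PBE0-D3(BJ)/def2-TZVP and 24.6 kcal/mol at ωB97X-D/def2-TZVP.

One number remains for each level: the energy between the two sides of the step. The step carries a -28.9 kcal/mol reaction energy at B3LYP-D3(BJ)/def2-SVP in the gas phase, in electronic energy, between the separate, relaxed molecules of the two sides. Next comes a -22.3 kcal/mol reaction energy at B3LYP/def2-SVP//B3LYP-D3(BJ)/def2-SVP in the gas phase, in electronic energy, between the separate, relaxed molecules of the two sides. The series continues with a -29.6 kcal/mol reaction energy at B3LYP-D3(BJ)/6-31G(d)//B3LYP-D3(BJ)/def2-SVP in the gas phase, in electronic energy, between the separate, relaxed molecules of the two sides. Then comes a -22.2 kcal/mol reaction energy at B3LYP-D3(BJ)/def2-TZVP//B3LYP-D3(BJ)/def2-SVP in the gas phase, in electronic energy, between the separate, relaxed molecules of the two sides. The remaining two entries are a -32.4 kcal/mol reaction energy at PBE0-D3(BJ)/def2-TZVP//B3LYP-D3(BJ)/def2-SVP in the gas phase, in electronic energy, between the separate, relaxed molecules of the two sides and a -28.6 kcal/mol reaction energy at ωB97X-D/def2-TZVP//B3LYP-D3(BJ)/def2-SVP in the gas phase, in electronic energy, between the separate, relaxed molecules of the two sides.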